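A: Take `C[Si](C)(C)C[C:1](=O)[O:4]/[CH:2]=[CH:9]\[CH:5]=[N:6]\C>>C[Si](C)(C)C[C:1](=O)[N:6](C)/[CH:5]=[CH:9]\[CH:2]=[O:4]`. N6-C1 forms, O4-C1 breaks.

B: So C1 is the atom that changes partners?

A: Yes. C1 is the carbonyl carbon of the trimethylsilylacetyl group, and it keeps its own oxygen and its methylene carbon throughout the step. The trimethylsilyl group is carried along on that methylene carbon and takes no part in the bond changes.

B: What lies between O4 and N6?

A: A chain of five atoms, O4, C2, C9, C5 and N6, with double bonds at C9-C2 and N6-C5 in `C/N=C/C=C\OC(=O)C[Si](C)(C)C`.

B: And what happens to those two bonds as C1 changes partners?

A: C9-C2 drops to a single bond and N6-C5 drops to a single bond. In the same step C5-C9 rises to a double bond and C2-O4 rises to a double bond.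

B: That makes one bond formed, one broken and four changing order. What does it do to the two ends of the chain?

A: O4 begins as the ester oxygen of an enol ester and ends as the aldehyde oxygen of `C[N:6](/[CH:5]=[CH:9]\[CH:2]=[O:4])[C:1](=O)C[Si](C)(C)C`. N6 begins as an imine nitrogen bearing a methyl group and ends as an amide nitrogen bonded to that methyl group, to C1 and to C5.

B: Does any hydrogen change place?

A: Every hydrogen stays on its atom as drawn. O4 and C5 stand cis across C9-C2 in the reactant, and N6 and C2 stand cis across C5-C9 in the product.

B: How high is the barrier for this shift of C1 from O4 to N6?

A: Each number in a solvent rests on single points at the gas-phase geometries, in electronic energy at B3LYP-D3(BJ)/def2-SVP, and is set against the gas phase; the barrier is counted from the minimum at the reactant end of the path; up to 0.5 kcal/mol counts as about the same. The calculation gives a barrier of 8.1 kcal/mol in the gas phase.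

B: In acetonitrile the conductor-like model lowers the barrier by 1.1 kcal/mol and SMD lowers it by 1.1 kcal/mol.

A: In toluene the conductor-like model lowers the barrier by 0.6 kcal/mol and SMD lowers it by 0.5 kcal/mol: the second counts as about the same as in the gas phase.

B: Acetonitrile and toluene leave the barrier about where the other does, 0.5 kcal/mol apart, both in the conductor-like model.

A: The charges are IAO charges. The labelled atoms are the carbonyl carbon C1, the chain atoms O4, C2, C9 and C5, and the nitrogen N6: at them N6-C1 forms, O4-C1 breaks, C5-C9 and C2-O4 rise to double bonds, and N6-C5 and C9-C2 drop to single bonds.

B: The labelled atoms bear about as much charge, whatever its sign, at the transition state as at the reactant end of the path. Take 100 steps computed alike whose labelled atoms bear about as much charge, signs aside, at the transition state: acetonitrile in the conductor-like model lowers the barrier in 46 of them, leaves it about the same in 36 and raises it in 18; this step is among the 46 with the lower barrier; in SMD acetonitrile lowers this step's barrier.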